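`O=[C:5]1[CH2:6][CH:3]=[C:9](C2CC2)[C@H:2](c2ccccc2)[O:4]1`

The two reactions differ in one group: C9 carries a cyclopropyl ring in `O=[C:5]1[CH2:6][CH:3]=[C:9](C2CC2)[C@H:2](c2ccccc2)[O:4]1` and a chlorine atom in `O=[C:5]1[CH2:6][CH:3]=[C:9](Cl)[C@H:2](c2ccccc2)[O:4]1`. The phenyl group stands on C2 in each reactant. Each reactant is a six-membered ring that contains an ester group.

The reaction, drawn here for the cyclopropyl member, is `O=[C:5]1[CH2:6][CH:3]=[C:9](C2CC2)[C@H:2](c2ccccc2)[O:4]1>>O=[C:5]=[O:4].c1ccc(/[CH:2]=[C:9](\C2CC2)[CH:3]=[CH2:6])cc1`. C6-C5 and C2-O4 break, and carbon dioxide, `O=[C:5]=[O:4]`, leaves. C3-C9 drops to a single bond, while C9-C2, C6-C3 and O4-C5 each rise to a double bond. The organic products, `[CH2:6]=[CH:3]/[C:9](=[CH:2]/c1ccccc1)C1CC1` and `[CH2:6]=[CH:3]/[C:9](Cl)=[CH:2]/c1ccccc1`, again differ in the group on C9 alone.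

C9 keeps its three neighbours, so the varied group stands on an atom that loses no bond. Both of its ring bonds change order, however, and C9 sits next to C2, an atom that does lose one.

What does exchanging chlorine for cyclopropyl do to the barrier? What happens at C2-O4, the breaking bond next to the group, and at C6-C5, the breaking bond further off? What do the four atoms of these two bonds carry as charge? And where does each reaction end?

Unless something else is named, an energy here is an electronic energy at ωB97M-V/def2-TZVP on geometries from B3LYP-D3(BJ)/def2-SVP in the gas phase, and a barrier is counted from the reactant at its lowest located minimum. Turning to the barrier itself, from the chloro member to the cyclopropyl member the barrier in electronic energy above the reactant at its lowest located minimum at ωB97M-V/def2-TZVP//B3LYP-D3(BJ)/def2-SVP in the gas phase goes down by 1.1 kcal/mol, from 42.6 kcal/mol to 41.5 kcal/mol.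

Now for the two transition states, each taken in turn. By bond order is meant the Wiberg bond order in the IAO basis, by charge the IAO charge, at B3LYP-D3(BJ)/def2-SVP. On the position of the saddle point along the path, the transition state is central in both members.

Start with the pair of breaking bonds in the structure that carries the cyclopropyl ring: C2-O4 is further along than C6-C5 at the transition state of the cyclopropyl member. Turning to chlorine on C9, at the transition state of the chloro member, C6-C5 is less advanced than C2-O4. Side by side, the two members are about the same in the share of its change in bond order that C6-C5 has made, the share of its change in bond order that C2-O4 has made, the charge on C6, the charge on C2, the charge on O4 and the charge on C5, all at the transition state.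

The remaining question is where the step ends. In the calculation, the reaction energy in electronic energy between the separate, relaxed molecules of the two sides at ωB97M-V/def2-TZVP//B3LYP-D3(BJ)/def2-SVP in the gas phase for the cyclopropyl member, 2.4 kcal/mol, is higher than that for the chloro member, 0.6 kcal/mol.

A second reading of the barrier comes from the method that produced the geometries: the barrier in electronic energy above the reactant at its lowest located minimum at B3LYP-D3(BJ)/def2-SVP in the gas phase for the chloro member, 35.0 kcal/mol, and that for the cyclopropyl member, 34.2 kcal/mol, are about the same.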